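`CC(C)[N+:9]([B-:1](F)(F)[CH2:5][CH:8]=[CH2:3])=[CH2:2]>>CC(C)[N:9]([B:1](F)F)[CH2:2][CH2:3][CH:8]=[CH2:5]`

`N#CC[N+:9]([B-:1](F)(F)[CH2:5][CH:8]=[CH2:3])=[CH2:2]>>N#CC[N:9]([B:1](F)F)[CH2:2][CH2:3][CH:8]=[CH2:5]`

The two reactions drawn here belong to one class: read from left to right, each is a transfer of the allyl group from boron to the imine carbon within the adduct of an allylborane with an imine, over a ring of six, giving an aminoborane.

The single change between the two structures stands on N9: the isopropyl member bears an isopropyl group there, joined through its central carbon, and the cyanomethyl member a cyanomethyl group, joined through its methylene carbon, which carries the cyano group. Everything else is drawn alike in the two. Each reactant has N9 double-bonded to the methylene carbon C2 and single-bonded to B1; N9 carries the formal positive charge and B1 the formal negative one. B1 also holds two fluorines and the allyl chain, attached at C5, with C5 joined to C8 and C8 double-bonded to the terminal carbon C3. In both reactions C3-C2 forms and C5-B1 breaks. The double bond of the chain shifts: C3-C8 drops to a single bond and C8-C5 rises to a double bond. N9-C2 drops to a single bond. N9 is an end of neither C3-C2 nor C5-B1; it is bonded to C2, an end of the new bond, and to B1, an end of the bond that breaks, and the varied group sits next to both. Each product is neutral, with N9 bearing the varied group, B1 with its two fluorines, and C2, which now starts a chain running through C3 and C8 to the terminal double bond C8-C5.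

No lower barrier is named where the two lie within 1.0 kcal/mol; no structure is optimised anew for either level: the geometries are those of B3LYP-D3(BJ)/def2-SVP; all barriers here are electronic energies in the gas phase; for either member a barrier is the height above the reactant at its lowest located minimum. Each member's transition state is a boat; the chair paths are not compared here.

At B3LYP/def2-SVP the barrier is 14.7 kcal/mol for the isopropyl member and 13.1 kcal/mol for the cyanomethyl member; the gap is 1.6 kcal/mol, and the lower barrier is the cyanomethyl member's.

The isopropyl member's barrier stands at 12.5 kcal/mol and the cyanomethyl member's at 10.3 kcal/mol at B3LYP-D3(BJ)/def2-SVP: the two lie 2.2 kcal/mol apart, and the cyanomethyl member has the lower barrier.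

Between B3LYP/def2-SVP and B3LYP-D3(BJ)/def2-SVP the two barriers move by -2.2 kcal/mol (the isopropyl member) and -2.8 kcal/mol (the cyanomethyl member); with its sign, as the cyanomethyl member's barrier less the isopropyl member's, the gap reads -1.6 kcal/mol and then -2.2 kcal/mol: a move of 0.6 kcal/mol.

Taking the counted pairs of the class together, 101 pairs of 97 reactions, a single barrier moves by a median of 1.5 kcal/mol, the gap of a pair by a median of 0.3 kcal/mol, signs left aside; eight of ten gaps stay within 1.1 kcal/mol; the order that is called at B3LYP/def2-SVP, in 73 pairs, stands at B3LYP-D3(BJ)/def2-SVP in 64, is turned round in none and is too close to call in 9; this pair is one of those counted.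

Should a further pair of this class come up, the estimate of the gap at B3LYP-D3(BJ)/def2-SVP is the gap at B3LYP/def2-SVP, to within 1.1 kcal/mol in eight cases of ten; a barrier by itself moves by 1.5 kcal/mol in the median, at least twice as far as a gap (0.3 kcal/mol); how true either level is lies outside these numbers.

For this pair the gap's move is 0.6 kcal/mol: within the 1.1 kcal/mol that covers eight cases of ten; and the order stands: the lower barrier is the cyanomethyl member's at B3LYP/def2-SVP and at B3LYP-D3(BJ)/def2-SVP.

How often such an estimate holds was counted on some computed cases of the class; for further cases it may hold less often.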